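`C[c:5]1[n:1][n:3][cH:10][n:8][n:11]1.C/[CH:6]=[CH:7]/C>>C[C@@:5]12[N:1]=[N:3][C@@H:10]([N:8]=[N:11]1)[C@@H:7](C)[C@@H:6]2C`

`C[c:5]1[n:1][n:3][cH:10][n:8][n:11]1.C/[CH:7]=[CH:6]/[N+](=O)[O-]>>C[C@@:5]12[N:1]=[N:3][C@@H:10]([N:8]=[N:11]1)[C@@H:7](C)[C@@H:6]2[N+](=O)[O-]`

As drawn, from left to right, either reaction is a Diels-Alder reaction of an azine with an alkene or allene.

One group separates the two reactions: on C6 of the alkene, the methyl member has a methyl group and the nitro member a nitro group. C6 is a reacting atom, and the changed group sits directly on it. The alkene is drawn trans in both members, with a methyl group on C7. The azine is the same in both: a six-membered ring of four nitrogens and two carbons, running C5, N1, N3, C10, N8, N11, with a methyl group on C5 and a hydrogen on C10. Two bonds form: C5-C6 and C10-C7. No bond breaks as drawn. C6-C7 drops to a single bond, N1-N3 and N11-N8 each rise to a double bond, and the ring bonds C5-N1, C5-N11, N3-C10 and N8-C10 each drop to a single bond. The product of each member is a bicyclic cage: C5 and C10 are bridgeheads, linked by three two-atom bridges, N1-N3, N11-N8 and C6-C7. C6 carries the methyl group in one product and the nitro group in the other.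

Gaps of 1.0 kcal/mol or less are left uncalled; one set of geometries, from B3LYP-D3(BJ)/def2-SVP, serves both levels; for either member a barrier is the height above the separated molecules; the numbers compared are electronic energies in the gas phase.

At M06-2X/def2-TZVP one finds a barrier of 13.9 kcal/mol for the methyl member and of 17.1 kcal/mol for the nitro member; the gap is 3.2 kcal/mol, and the lower barrier is the methyl member's.

At ωB97M-V/def2-TZVP the calculation gives 14.5 kcal/mol for the methyl member and 17.3 kcal/mol for the nitro member: the two lie 2.8 kcal/mol apart, and the methyl member has the lower barrier.

The methyl member's barrier moves by +0.6 kcal/mol from M06-2X/def2-TZVP to ωB97M-V/def2-TZVP, the nitro member's by +0.2 kcal/mol; the gap between the two, counted as the nitro member's barrier less the methyl member's, changes from +3.2 kcal/mol to +2.8 kcal/mol, by 0.4 kcal/mol.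

Across 319 counted pairs of 277 reactions in this class, the sizes of the moves have these medians: 0.4 kcal/mol for a barrier, 0.2 kcal/mol for a gap; for eight of ten gaps the move is 0.5 kcal/mol or less; the order that is called at M06-2X/def2-TZVP, in 208 pairs, stands at ωB97M-V/def2-TZVP in 192, is turned round in none and is too close to call in 16; this pair is among those counted.

Should a further pair of this class come up, what the gap is at M06-2X/def2-TZVP serves as the estimate at ωB97M-V/def2-TZVP, and eight of ten stay within 0.5 kcal/mol of that; the barriers themselves move at least twice as far: 0.4 kcal/mol in the median against 0.2 kcal/mol; none of these numbers says how accurate either level is.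

With 0.4 kcal/mol, the move of this pair's gap lies within the allowance of 0.5 kcal/mol; the order of the two holds, with the methyl member the lower at M06-2X/def2-TZVP as at ωB97M-V/def2-TZVP.

How often such an estimate holds was counted on some computed cases of the class; for further cases it may hold less often.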